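`Cl[C:3]([CH:6]=[CH2:9])=[CH2:1].C/[N:8]=[CH:2]/c1ccncc1`

Look at the ring of six atoms in which the bonds change: C1, C3, C6, C9, N8 and C2. Here is the step as drawn: `Cl[C:3]([CH:6]=[CH2:9])=[CH2:1].C/[N:8]=[CH:2]/c1ccncc1>>C[N:8]1[CH2:9][CH:6]=[C:3](Cl)[CH2:1][C@H:2]1c1ccncc1`. The step drawn here, read from left to right, is a hetero-Diels-Alder reaction of a diene with a heterodienophile. Read the two sides against each other. Two bonds form, C1-C2 and C9-N8, and that closes a new six-membered ring. C3-C6 rises to a double bond. C1-C3, C6-C9 and C2-N8 each drop to a single bond. The chlorine stays on C3 and the methyl group stays on N8.

How high is the barrier of this step? And when you quote it, which number do you mean? Start by fixing the terms: energies are given in electronic energy at ωB97M-V/def2-TZVP//B3LYP-D3(BJ)/def2-SVP in the gas phase and a barrier is counted from the separated molecules, unless something else is named. On that footing, the calculation finds a barrier that comes to 20.9 kcal/mol in electronic energy above the separated molecules at ωB97M-V/def2-TZVP//B3LYP-D3(BJ)/def2-SVP in the gas phase.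

Now change the kind of energy. Zero-point energy is the vibrational energy that a molecule keeps even at absolute zero. With that term in place, you have a barrier that comes to 22.8 kcal/mol in electronic energy with zero-point energy above the separated molecules at ωB97M-V/def2-TZVP//B3LYP-D3(BJ)/def2-SVP in the gas phase. What about enthalpy? Here you read a barrier that comes to 22.1 kcal/mol in enthalpy above the separated molecules at ωB97M-V/def2-TZVP//B3LYP-D3(BJ)/def2-SVP in the gas phase. And free energy? The harmonic treatment brings you to a barrier that comes to 36.2 kcal/mol in free energy (harmonic, 1 atm) above the separated molecules at ωB97M-V/def2-TZVP//B3LYP-D3(BJ)/def2-SVP in the gas phase. Treat the low modes differently and you have a barrier that comes to 37.0 kcal/mol in free energy (low modes after Grimme, 1 atm) above the separated molecules at ωB97M-V/def2-TZVP//B3LYP-D3(BJ)/def2-SVP in the gas phase. Then change the standard state, and the figure to note is a barrier that comes to 35.1 kcal/mol in free energy (low modes after Grimme, 1 M) above the separated molecules at ωB97M-V/def2-TZVP//B3LYP-D3(BJ)/def2-SVP in the gas phase. The harmonic counterpart is a barrier that comes to 34.3 kcal/mol in free energy (harmonic, 1 M) above the separated molecules at ωB97M-V/def2-TZVP//B3LYP-D3(BJ)/def2-SVP in the gas phase. For comparison, going from electronic energy to free energy (low modes after Grimme, 1 M) at B3LYP-D3(BJ)/def2-SVP in the gas phase raises the barrier, counted from the separated molecules, by 14.2 kcal/mol.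

Next, hold the geometries still and vary the level. What do you see? With the saddle point and the minima on both sides kept as optimised at B3LYP-D3(BJ)/def2-SVP, the barrier in electronic energy above the separated molecules in the gas phase comes to 14.2 kcal/mol at B3LYP-D3(BJ)/def2-SVP, 17.8 kcal/mol at B3LYP-D3(BJ)/def2-TZVP, 17.6 kcal/mol at M06-2X/6-311+G(d,p), 19.7 kcal/mol at M06-2X/def2-TZVP and 20.9 kcal/mol at ωB97M-V/def2-TZVP. Step by step, from B3LYP-D3(BJ)/def2-SVP to B3LYP-D3(BJ)/def2-TZVP//B3LYP-D3(BJ)/def2-SVP the barrier, counted from the separated molecules, rises by 3.6 kcal/mol; both barriers are in electronic energy in the gas phase. Likewise, from B3LYP-D3(BJ)/def2-SVP to M06-2X/6-311+G(d,p)//B3LYP-D3(BJ)/def2-SVP the barrier, counted from the separated molecules, rises by 3.4 kcal/mol; both barriers are in electronic energy in the gas phase. And again, from B3LYP-D3(BJ)/def2-SVP to M06-2X/def2-TZVP//B3LYP-D3(BJ)/def2-SVP the barrier, counted from the separated molecules, rises by 5.5 kcal/mol; both barriers are in electronic energy in the gas phase.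

What happens when you add a continuum medium? Going from the gas phase to a conductor-like polarizable continuum model of acetonitrile at B3LYP-D3(BJ)/def2-SVP, in electronic energy, moves the barrier, counted from the separated molecules, by 1.0 kcal/mol: the two values count as about the same. Next, going from the gas phase to the SMD (solvation model based on density) continuum model of acetonitrile at B3LYP-D3(BJ)/def2-SVP, in electronic energy, moves the barrier, counted from the separated molecules, by 0.1 kcal/mol: the two values count as about the same. Then, going from the gas phase to a conductor-like polarizable continuum model of toluene at B3LYP-D3(BJ)/def2-SVP, in electronic energy, moves the barrier, counted from the separated molecules, by 0.5 kcal/mol: the two values count as about the same. Finally, going from the gas phase to the SMD (solvation model based on density) continuum model of toluene at B3LYP-D3(BJ)/def2-SVP, in electronic energy, moves the barrier, counted from the separated molecules, by 0.1 kcal/mol: the two values count as about the same.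

So where does the step lead? The step shows a reaction energy of -26.7 kcal/mol in electronic energy between the minima at the two ends of the path at B3LYP-D3(BJ)/def2-SVP in the gas phase. The path has a reaction energy of -29.1 kcal/mol in electronic energy between the minima at the two ends of the path at ωB97M-V/def2-TZVP//B3LYP-D3(BJ)/def2-SVP in the gas phase.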